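Which bonds change in the step `C[C:8](Cc1ccco1)=[O+:7][BH3-:5]>>C[C@H:8](Cc1ccco1)[O:7][BH2:5]`, and how does its barrier stand among those of its class? The step drawn here, read from left to right, is a hydride shift from boron to carbon in the Lewis adduct of a borane and a carbonyl compound.

H5-C8 forms and B5-H5 breaks: H5 passes from B5 to C8. C8-O7 drops to a single bond. The reactant is the adduct in which O7, the oxygen of the carbonyl group, is bound to B5. O7 carries a formal positive charge, while B5 carries a formal negative charge and three hydrogens, H5 among them. C8, the carbonyl carbon, bears a methyl group and a methylene group, and that methylene group joins the five-membered furan ring at the ring carbon next to the ring oxygen. In the product, C8 has four different substituents: the former H5, O7, the methyl group and the furylmethyl group. The drawing fixes the configuration at this stereocentre. O7 is bound to C8 and B5, B5 carries two hydrogens, and no atom bears a formal charge.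

Nothing was optimised in a solvent model: the gas-phase geometries are kept, and the energy in such a model is computed on them as they are; every barrier here is an electronic energy at B3LYP-D3(BJ)/def2-SVP; the zero of every barrier is the reactant at its lowest located minimum. This step has a barrier of 16.8 kcal/mol in the gas phase and one of 18.1 kcal/mol in a conductor-like polarizable continuum model of toluene: the change of medium shifts the barrier by +1.3 kcal/mol. With 257 steps of this class counted, the shifts centre on a median of +1.5 kcal/mol, with eight of ten inside +1.1 kcal/mol to +1.9 kcal/mol; this step is one of the counted; it lies within that span. With a further step of the class in view, to get the barrier in the conductor-like model of toluene, add 1.5 kcal/mol to the one in the gas phase; the margin that goes with the estimate is 0.4 kcal/mol (so far does the span reach from its median); the margin is as wide as the shift scatters in the class and says nothing of a model's accuracy. Carried out on this step, the rule gives 16.8 kcal/mol plus 1.5 kcal/mol, that is 18.3 kcal/mol; the barrier computed in the conductor-like model of toluene is 18.1 kcal/mol, a distance of 0.2 kcal/mol, inside the margin; the barrier in the gas phase, left as it is, lies 1.3 kcal/mol from the value computed in the conductor-like model of toluene.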